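Two bonds break and one forms when `CN(C)CC(N)=O` falls apart into `C=[N+]([CH2-])C` and `NC=O`. Which other reactions change these same bonds, and how high do their barriers lie? Before that question can be put to use, the case itself has to be read atom by atom.

With labels the reaction is `C[N:5]([CH3:9])[CH2:4][C:8](N)=O>>C[N+:5](=[CH2:9])[CH2-:4].N[CH:8]=O`. The nitrogen N5 carries three carbon groups: a spectator methyl group, the methyl carbon C9 with its hydrogen H9, and the methylene carbon C4. C4 is joined to the amide carbon C8. In the products C8 has left C4 and holds the former H9, so C4-C8 breaks, C9-H9 breaks and C8-H9 forms. What remains on nitrogen is drawn with a positive N5, a double bond to C9 and a negative C4. The other fragment is formamide. The hydrogen has to travel from C9 to C8, and the reacting atoms H9, C9, N5, C4 and C8 close a ring of five atoms at the transition state.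

How much does this cost? For the energies, barriers are counted from the minimum at the reactant end of the path; unless something else is named they are given in electronic energy, in the gas phase, at ωB97M-V/def2-TZVP//B3LYP-D3(BJ)/def2-SVP. For this fragmentation the calculation finds a barrier of 71.4 kcal/mol in electronic energy above the minimum at the reactant end of the path at ωB97M-V/def2-TZVP//B3LYP-D3(BJ)/def2-SVP in the gas phase. The two fragments end at a reaction energy of 49.3 kcal/mol in electronic energy between the minima at the two ends of the path at ωB97M-V/def2-TZVP//B3LYP-D3(BJ)/def2-SVP in the gas phase.

Now to the opening question: what could have been said about this barrier from related reactions alone?

The members of the class share this much: C8-H9 forms, C4-C8 and C9-H9 break, and C4-N5 and C9-N5 change their bond order, from one reactant molecule, in the RGD1 data set, computed anew at B3LYP-D3(BJ)/def2-SVP. Nothing else is shared by rule. The numbers of the class are counted over 43 of the reactions of this class from the RGD1 data set that we have computed anew, each with a path of our own that joins its two ends.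

Over that set the computed barriers give a median barrier of the class of 83.9 kcal/mol in electronic energy above the minimum at the reactant end of the path. This median is the anchor. Applied to the present case, the class card's estimate of 84.1 kcal/mol for the barrier in electronic energy above the minimum at the reactant end of the path at ωB97M-V/def2-TZVP//B3LYP-D3(BJ)/def2-SVP in the gas phase, made without this reaction, came out 12.7 kcal/mol too high. How good is such a card when tested on its own reactions? The test yields a mean absolute error of 5.2 kcal/mol for the card's own estimate of the barrier in electronic energy (the median of the other members), each member left out in turn, and for 28% of the members the left-out estimate lies within two kcal/mol of the calculated barrier.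

What does the saddle point look like, and how well does the card see its geometry? On the words for progress, bond orders are Wiberg bond orders in the IAO basis, at B3LYP-D3(BJ)/def2-SVP. By that measure this is a late transition state, and C8-H9 is further along than C4-C8 at the transition state.

Take the new bond to hydrogen. The set has a median C8-H9 length of 1.47 Å at the transition states of the class and a 10th-percentile C8-H9 length of 1.31 Å. For this reaction the class card's estimate of 1.47 Å for C8-H9 at the transition state, made without this reaction, came out 0.19 Å too long. The optimised saddle point has a C8-H9 distance of 1.28 Å at the transition state.

Next the carbon-carbon bond that is given up. The long end of the set is marked by a 90th-percentile C4-C8 length of 2.70 Å at the transition states of the class. Here the class card's estimate of 2.61 Å for C4-C8 at the transition state, made without this reaction, came out 0.58 Å too long, against a computed structure with a C4-C8 distance of 2.03 Å at the transition state.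

That leaves the bond from which the hydrogen departs. The short end of the set is marked by a 10th-percentile C9-H9 length of 1.31 Å at the transition states of the class. For the present case the class card's estimate of 1.35 Å for C9-H9 at the transition state, made without this reaction, came out 0.28 Å too short, the saddle point itself showing a C9-H9 distance of 1.63 Å at the transition state.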